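Start with the drawn structures. In `CC[c:8]1o[cH:4][cH:1][cH:9]1` the ring carbon C8 carries an ethyl group and sits next to the ring oxygen, while C4, on the other side of that oxygen, carries only hydrogen. In `O=[N+]([O-])[CH:3]=[CH2:6]` the nitro group stands on C3, and C6 is a plain methylene end. Two new bonds join the partners: C8-C3 forms and C4-C6 forms, giving the oxygen-bridged bicycle `CC[C@:8]12[CH:9]=[CH:1][C@H:4]([CH2:6][C@@H:3]1[N+](=O)[O-])O2`. Inside the old furan ring C9-C1 rises to a double bond, while C8-C9 drops to a single bond and C1-C4 drops to a single bond. The alkene bond C3-C6 drops to a single bond as well. The reacting atoms form a ring of six at the transition state, and its shape is endo.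

The forecaster reasoned that an alkyl-bearing furan and a nitroalkene make a well matched pair. It reasoned that the climb should therefore lie below that of an alkene with no such group. For the energy of reaction the forecaster argued that the furan would give up its ring stabilisation on the way to a bridged adduct, so that the release should be smaller than for an open-chain diene. It thought that trading two pi bonds for two sigma bonds would still leave the product below the starting materials.

A convention comes before any energy: barriers are counted from the separated molecules; unless something else is named they are given in electronic energy, in the gas phase, at ωB97M-V/def2-TZVP//B3LYP-D3(BJ)/def2-SVP. For this saddle point the calculation finds a barrier of 12.6 kcal/mol in electronic energy above the separated molecules at ωB97M-V/def2-TZVP//B3LYP-D3(BJ)/def2-SVP in the gas phase. The blind forecast of 16.0 kcal/mol for the barrier in electronic energy above the separated molecules at ωB97M-V/def2-TZVP//B3LYP-D3(BJ)/def2-SVP in the gas phase came out 3.4 kcal/mol too high. The product side comes out with a reaction energy of -18.1 kcal/mol in electronic energy between the separate, relaxed molecules of the two sides at ωB97M-V/def2-TZVP//B3LYP-D3(BJ)/def2-SVP in the gas phase. On the reaction energy, the blind forecast of -14.0 kcal/mol for the reaction energy in electronic energy between the separate, relaxed molecules of the two sides at ωB97M-V/def2-TZVP//B3LYP-D3(BJ)/def2-SVP in the gas phase came out 4.1 kcal/mol too high.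

The same saddle point carries other numbers. The two partners also form a complex, and this starting point gives a barrier of 18.5 kcal/mol in electronic energy above the complex of the two partners at ωB97M-V/def2-TZVP//B3LYP-D3(BJ)/def2-SVP in the gas phase. At the level of the geometry itself, counted from the complex of the two partners the barrier in electronic energy at B3LYP-D3(BJ)/def2-SVP in the gas phase is 8.1 kcal/mol higher than counted from the separated molecules. One caution: in a basis of this size each partner borrows the other's basis functions once the two are close, which lowers the complex and the transition state by a few kcal/mol against the separated molecules (basis-set superposition).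

Next the method is varied on fixed geometries: with the saddle point and the minima on both sides kept as optimised at B3LYP-D3(BJ)/def2-SVP, the barrier in electronic energy above the separated molecules in the gas phase comes to 7.9 kcal/mol at B3LYP-D3(BJ)/def2-SVP, 6.8 kcal/mol at B3LYP-D3(BJ)/6-31G(d), 11.6 kcal/mol at ωB97X-D/6-311+G(d,p) and 12.6 kcal/mol at ωB97M-V/def2-TZVP. As for the individual shifts, set against B3LYP-D3(BJ)/def2-SVP, B3LYP-D3(BJ)/6-31G(d)//B3LYP-D3(BJ)/def2-SVP lowers the barrier, counted from the separated molecules, by 1.1 kcal/mol, both in electronic energy in the gas phase. Likewise, set against B3LYP-D3(BJ)/def2-SVP, ωB97X-D/6-311+G(d,p)//B3LYP-D3(BJ)/def2-SVP raises the barrier, counted from the separated molecules, by 3.7 kcal/mol, both in electronic energy in the gas phase.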